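Look at the two molecules with me before any energy comes up. The first is `C1CC1[C:5]#[N+:7][O-:8]`: a cyclopropyl ring sits on C5, C5 is drawn with a triple bond to N7, N7 carries the formal positive charge and O8 the formal negative one. The second is `CO/[CH:4]=[CH:3]/C=O`: C4 bears a methoxy group, C3 bears a formyl group, and a double bond joins the two carbons. What has to happen to reach `CO[C@H:4]1[O:8][N:7]=[C:5](C2CC2)[C@@H:3]1C=O`? C5-C3 forms and O8-C4 forms. C5-N7 drops to a double bond, and C3-C4 drops to a single bond. At the transition state the reacting atoms form a ring of five atoms, and the carbonyl of the formyl group is s-trans to the reacting C3-C4 double bond.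

Now the questions. How high is the barrier? And does that question have one answer, or does the number depend on the kind of energy and on the level at which you ask? You need a convention before any figure: barriers are counted from the separated molecules; unless something else is named they are given in electronic energy, in the gas phase, at ωB97M-V/def2-TZVP//B3LYP-D3(BJ)/def2-SVP.

Under that convention the saddle point stands at a barrier of 10.0 kcal/mol in electronic energy above the separated molecules at ωB97M-V/def2-TZVP//B3LYP-D3(BJ)/def2-SVP in the gas phase.

Start changing the kind of energy. Zero-point energy is the vibrational energy that a molecule keeps even in its lowest vibrational state. What does it do here? In the calculation, going from electronic energy to electronic energy with zero-point energy at B3LYP-D3(BJ)/def2-SVP in the gas phase moves the barrier, counted from the separated molecules, by 0.4 kcal/mol, which counts as about the same. And the enthalpy? There, going from electronic energy to enthalpy at B3LYP-D3(BJ)/def2-SVP in the gas phase moves the barrier, counted from the separated molecules, by 0.0 kcal/mol, which counts as about the same.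

Take the next stop on the way, and look at the result and then at the shift. The result is a barrier of 22.9 kcal/mol in free energy (harmonic, 1 atm) above the separated molecules at ωB97M-V/def2-TZVP//B3LYP-D3(BJ)/def2-SVP in the gas phase. As for the shift, going from electronic energy to free energy (harmonic, 1 atm) at B3LYP-D3(BJ)/def2-SVP in the gas phase raises the barrier, counted from the separated molecules, by 12.9 kcal/mol. What if the low modes are treated after Grimme? Then you have a barrier of 23.6 kcal/mol in free energy (low modes after Grimme, 1 atm) above the separated molecules at ωB97M-V/def2-TZVP//B3LYP-D3(BJ)/def2-SVP in the gas phase. What if the standard state is changed as well? With the harmonic treatment the computed value is a barrier of 21.0 kcal/mol in free energy (harmonic, 1 M) above the separated molecules at ωB97M-V/def2-TZVP//B3LYP-D3(BJ)/def2-SVP in the gas phase, and with the Grimme treatment it is a barrier of 21.7 kcal/mol in free energy (low modes after Grimme, 1 M) above the separated molecules at ωB97M-V/def2-TZVP//B3LYP-D3(BJ)/def2-SVP in the gas phase.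

Now keep the kind of energy fixed and change the level. Side by side: with the saddle point and the minima on both sides kept as optimised at B3LYP-D3(BJ)/def2-SVP, the barrier in electronic energy above the separated molecules in the gas phase comes to 6.2 kcal/mol at B3LYP-D3(BJ)/def2-SVP, 10.8 kcal/mol at M06-2X/6-311+G(d,p), 6.5 kcal/mol at PBE0-D3(BJ)/def2-SVP and 10.0 kcal/mol at ωB97M-V/def2-TZVP. How does each stand against the level of the geometry? For one of them, set against B3LYP-D3(BJ)/def2-SVP, PBE0-D3(BJ)/def2-SVP//B3LYP-D3(BJ)/def2-SVP moves the barrier, counted from the separated molecules, by 0.4 kcal/mol, which counts as about the same, both in electronic energy in the gas phase. For another, set against B3LYP-D3(BJ)/def2-SVP, M06-2X/6-311+G(d,p)//B3LYP-D3(BJ)/def2-SVP raises the barrier, counted from the separated molecules, by 4.7 kcal/mol, both in electronic energy in the gas phase.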